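The reactant `CCC[C@H:1]([CH3:8])[O:7][C:4](C)=[O:6]` is an acetate ester of a secondary alcohol. C1 carries a propyl chain, the methyl carbon C8 and the ester oxygen O7. O7 is bonded to the carbonyl carbon C4, which bears a methyl group and the carbonyl oxygen O6. H8 is a hydrogen of the methyl group C8.

Which bonds must change to reach `[CH2:8]=[CH:1]CCC` and `C[C:4](=[O:7])[OH:6]`? H8-O6 forms. H8-C8 breaks, and C1-O7 breaks. C8-C1 rises to a double bond, O7-C4 rises to a double bond, and C4-O6 drops to a single bond. The reacting atoms C1, C8, H8, O6, C4 and O7 can be joined into a ring of six atoms.

What would one expect from the structures alone? The forecaster reasoned that the ring would close in one motion with no intermediate, so the path should run in a single stage. The forecaster thought that the carbon-oxygen bond would be stretched while the hydrogen was only starting to move, and it reasoned that the products should lie above the ester in energy. The forecaster concluded that the transition state should therefore be late. The forecaster argued that the hydrogen must leave carbon before it settles on oxygen, so H8-C8 was expected to change before H8-O6. The forecaster judged that an unactivated secondary acetate should need a high barrier.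

Two conventions come before any number. For the energies, the level is B3LYP-D3(BJ)/def2-SVP in the gas phase and the energies are given in electronic energy, unless something else is named; a barrier is counted from the minimum at the reactant end of the path. For the bonds, bond orders are Wiberg bond orders in the IAO basis.

Where does the top of the path lie, and where do the three bonds around H8 and O7 stand there? In the calculation, at 58% of the stretch of the path in which the bonds change the electronic energy at B3LYP-D3(BJ)/def2-SVP in the gas phase is 43.4 kcal/mol above the minimum at the reactant end of the path, with H8-O6 at 1.31 Å (bond order 0.36), H8-C8 at 1.31 Å (0.48), C1-O7 at 2.06 Å (0.32).

This point is the saddle itself: the transition state comes at 58% of the stretch of the path in which the bonds change. On its position, the blind forecast that the transition state would be late does not hold: judged by how far the bond changes have come, the transition state is central.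

How high is the climb? The path's own top corresponds to a barrier of 43.4 kcal/mol in electronic energy above the minimum at the reactant end of the path at B3LYP-D3(BJ)/def2-SVP in the gas phase. A single-point energy on the same geometries yields a barrier of 47.4 kcal/mol in electronic energy above the minimum at the reactant end of the path at ωB97M-V/def2-TZVP//B3LYP-D3(BJ)/def2-SVP in the gas phase. As for the height, the blind forecast of 48.0 kcal/mol for the barrier in electronic energy above the minimum at the reactant end of the path at B3LYP-D3(BJ)/def2-SVP in the gas phase was 4.6 kcal/mol too high.

Do the two bonds to the hydrogen change one after the other? Each has its own midpoint: H8-C8 is half changed at 57% of the stretch of the path in which the bonds change, and H8-O6 is half changed at 59% of that stretch. The blind forecast that H8-C8 would change before H8-O6 along the path stays open: the calculation does not settle it.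

What remains is the product end, where the place to look is the hydrogen at O6 and the gap between C1 and O7. Close to the end of the stretch, at 95% of the stretch of the path in which the bonds change the electronic energy at B3LYP-D3(BJ)/def2-SVP in the gas phase is 26.5 kcal/mol above the minimum at the reactant end of the path, with H8-O6 at 0.99 Å (bond order 0.74), H8-C8 at 1.81 Å (0.08), C1-O7 at 2.30 Å (0.05).

Does anything interrupt the path between its two ends? The blind forecast that the path would run in one stage holds: the path has a single stage.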